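The reaction as drawn is `FC(F)(F)[C:5]1=[C:6](C(F)(F)F)[C@:8]2(C3CC3)O[C@H:3]1[CH:7]=[CH:2]2>>FC(F)(F)[c:5]1[c:6](C(F)(F)F)[c:8](C2CC2)o[cH:3]1.[CH:2]#[CH:7]`, and the groups at its reacting atoms can be read off it: a cyclopropyl group on C8, a single hydrogen on C3, one hydrogen each on C2 and C7, and a trifluoromethyl group on each of C5 and C6. The step drawn here, read from left to right, is a retro-Diels-Alder loss of an alkyne from a 7-oxanorbornadiene to a furan.

What is each molecule? The reactant `FC(F)(F)C1=C(C(F)(F)F)[C@@]2(C3CC3)C=C[C@@H]1O2` is a bridged bicyclic molecule: a six-membered carbon ring spanned by one oxygen atom, which closes two five-membered rings that share that oxygen. It has two carbon-carbon double bonds, one bearing both trifluoromethyl groups and the other bearing only hydrogens. Two molecules stand on the other side. The furan `FC(F)(F)c1coc(C2CC2)c1C(F)(F)F` is a five-membered ring of four carbons and one oxygen. Acetylene `C#C` is a two-carbon molecule with a carbon-carbon triple bond and one hydrogen on each carbon.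

Which atoms end up where? C3, C5, C6, C8 and the oxygen make up the furan, and C2 and C7 make up the acetylene.

Which bonds are gone, and which are new? Two bonds break: C8-C2 and C3-C7. Each is a single bond from a carbon bearing the oxygen to a carbon of the double bond C7-C2. No pair of atoms that stood apart in the reactant is joined in the products.

How do the remaining bonds change as drawn? C7-C2 is double in the reactant and triple in the acetylene. With the furan written in alternating bonds, C8-C6 and C5-C3 each rise to a double bond, and C6-C5 drops to a single bond.

The energies are electronic, in the gas phase; a reaction energy is the difference between the separate, relaxed molecules of the two sides; one set of geometries, optimised at B3LYP-D3(BJ)/def2-SVP, serves both levels. At M06-2X/def2-TZVP this step's reaction energy is 9.5 kcal/mol; at ωB97M-V/def2-TZVP it is 14.7 kcal/mol: a shift of +5.2 kcal/mol. Within the class, over 242 counted steps, the shift has a median of +4.5 kcal/mol, eight of ten from +3.7 kcal/mol to +5.5 kcal/mol; among those counted, this step lies inside that span. For a further step of this class, its reaction energy at M06-2X/def2-TZVP plus 4.5 kcal/mol stands for the one at ωB97M-V/def2-TZVP, allowing 1.0 kcal/mol, as far as that span reaches from the median; what the margin covers is the shift's spread among the counted steps, not the error of either level. Applied to this step, the rule turns 9.5 kcal/mol into 14.0 kcal/mol (plus 4.5 kcal/mol); the calculation at ωB97M-V/def2-TZVP has 14.7 kcal/mol, 0.7 kcal/mol away, inside the margin.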